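`COC(=O)c1cc[nH:8][c:6](=[O:7])n1.[OH2:1]`

Of the reacting atoms of this case, N8 and C6 lie in a six-membered ring that holds two nitrogens. N8 carries the hydrogen H8 and is bonded to C6, and C6 carries the oxygen O7 through a double bond as drawn. The other neighbour of C6 is the unlabelled ring nitrogen, and the ring carbon beyond that nitrogen bears the methyl ester group. The second reactant is one water molecule, with its oxygen O1 labelled and its moving hydrogen called H1. The reaction as drawn is `COC(=O)c1cc[nH:8][c:6](=[O:7])n1.[OH2:1]>>COC(=O)c1cc[n:8][c:6]([OH:7])n1.[OH2:1]`.

As drawn, from left to right, this step is a tautomerisation by a 1,3-proton shift over one relay molecule.

Two bonds form, H8-O1 and O7-H1, and two break, H8-N8 and O1-H1. C6-O7 drops to a single bond. On the right of the arrow, C6 carries a hydroxyl group made of O7 and the former H1, N8 has no hydrogen, and the water molecule has O1 bonded to the former H8.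

How high does the saddle point of this exchange stand? One saddle point can carry several correct barriers, each of which names what is counted. How far apart do they lie for this step, and what does each choice contribute?

The level here is ωB97M-V/def2-TZVP//B3LYP-D3(BJ)/ma-def2-SVP (with p functions on hydrogen) in a conductor-like polarizable continuum model of water and the kind of energy electronic energy, save where another is named; a barrier is measured from the separated molecules; the geometries were optimised in that medium too. The calculation starts from the bare electronic energy, with a barrier above the separated molecules, in electronic energy at ωB97M-V/def2-TZVP//B3LYP-D3(BJ)/ma-def2-SVP (with p functions on hydrogen) in a conductor-like polarizable continuum model of water that comes to 10.5 kcal/mol.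

What happens to that number once the vibrations enter? With zero-point energy included, the same saddle point has a barrier above the separated molecules, in electronic energy with zero-point energy at ωB97M-V/def2-TZVP//B3LYP-D3(BJ)/ma-def2-SVP (with p functions on hydrogen) in a conductor-like polarizable continuum model of water that comes to 9.0 kcal/mol.

Enthalpy is the next kind of energy. The enthalpy of activation is the difference in heat content, at constant pressure, between the saddle point and the starting molecules. For this step the computed value is a barrier above the separated molecules, in enthalpy at ωB97M-V/def2-TZVP//B3LYP-D3(BJ)/ma-def2-SVP (with p functions on hydrogen) in a conductor-like polarizable continuum model of water that comes to 7.5 kcal/mol.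

Where does free energy place the same structure? The harmonic treatment yields a barrier above the separated molecules, in free energy (harmonic, 1 atm) at ωB97M-V/def2-TZVP//B3LYP-D3(BJ)/ma-def2-SVP (with p functions on hydrogen) in a conductor-like polarizable continuum model of water that comes to 18.9 kcal/mol. Treating the low modes after Grimme yields a barrier above the separated molecules, in free energy (low modes after Grimme, 1 atm) at ωB97M-V/def2-TZVP//B3LYP-D3(BJ)/ma-def2-SVP (with p functions on hydrogen) in a conductor-like polarizable continuum model of water that comes to 19.1 kcal/mol.

The last choice is the standard state. Taken at a molar standard state, the harmonic treatment comes out as a barrier above the separated molecules, in free energy (harmonic, 1 M) at ωB97M-V/def2-TZVP//B3LYP-D3(BJ)/ma-def2-SVP (with p functions on hydrogen) in a conductor-like polarizable continuum model of water that comes to 17.0 kcal/mol. The low-mode treatment at that standard state comes out as a barrier above the separated molecules, in free energy (low modes after Grimme, 1 M) at ωB97M-V/def2-TZVP//B3LYP-D3(BJ)/ma-def2-SVP (with p functions on hydrogen) in a conductor-like polarizable continuum model of water that comes to 17.2 kcal/mol.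

Where does the step lead once the saddle point is passed?

The step has a 2.4 kcal/mol reaction energy between the minima at the two ends of the path, in electronic energy at ωB97M-V/def2-TZVP//B3LYP-D3(BJ)/ma-def2-SVP (with p functions on hydrogen) in a conductor-like polarizable continuum model of water.

The same path has a 4.2 kcal/mol reaction energy between the minima at the two ends of the path, in electronic energy at B3LYP-D3(BJ)/ma-def2-SVP (with p functions on hydrogen) in a conductor-like polarizable continuum model of water.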